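Reading the groups off the drawing, in `COC(=O)[C:6](C#N)=[N+:1]=[N-:4].C1CC1[C:3]#[CH:7]>>COC(=O)[C@:6]1(C#N)[N:1]=[N:4][CH:7]=[C:3]1C1CC1`: on the diazo compound, C6 carries a methyl ester group and a cyano group, and it has no hydrogen. C6 is also the carbon of the diazo unit. It is joined to N1, and N1 is joined to the terminal nitrogen N4. The formal charges as drawn are plus on N1 and minus on N4. The other molecule is a terminal alkyne: C3 carries a cyclopropyl group, a three-membered carbon ring, and C7 carries a hydrogen. So one end of each partner bears substituents, C6 and C3, and the other end, N4 or C7, bears none beyond that single hydrogen on C7. As drawn, from left to right, this step is a 1,3-dipolar cycloaddition of a diazo compound to an alkyne.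

Now the atoms, one bond at a time. Two bonds form, both between the partners: C6-C3 and N4-C7. That joins the substituted carbon of the diazo unit to the substituted alkyne carbon, and the terminal nitrogen to the alkyne carbon with the hydrogen. No bond is marked as breaking. C6-N1 drops to a single bond. C3-C7 drops to a double bond. N1-N4 is drawn as a double bond on both sides of the arrow, so the drawing alone says nothing about it. The formal charges on N1 and N4 are gone in the product.

What comes out is a five-membered ring, and going round it the atoms run C6, N1, N4, C7, C3. C6 still bears the ester and cyano groups, and its four neighbours are now the ester carbon, the cyano carbon, N1 and C3, all different, which makes it a stereocentre as drawn. C3 stands right next to it in the ring and still bears the cyclopropyl group, so the cyclopropyl carbon, the ester carbon and the cyano carbon all sit within two bonds of the new C6-C3 link. C7 keeps its hydrogen and is bonded to N4. At the saddle point the reacting atoms form a ring of five atoms.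

Counted from the complex of the two partners, the energies are electronic, at B3LYP-D3(BJ)/def2-SVP in the gas phase; how far a bond has come is measured by the share made of its change in Wiberg bond order from end to end of the path. The step has a barrier of 22.8 kcal/mol and a reaction energy of -33.6 kcal/mol. At the saddle point C6-C3 measures 2.34 Å (bond order 0.25) and N4-C7 measures 2.07 Å (bond order 0.37). There the two forming bonds have come 30% of their way on the mean; in its class, 233 steps computed alike, the median is 27% and eight of ten lie between 23% and 30%: this step lies at the upper edge of that span, within a point of its end. Halved at the median of their reaction energies, -44.0 kcal/mol, these steps show a median of 25% at the saddle points of the more downhill half and of 28% in the other half: in this class the bonds have come less far at the saddle points of the more downhill steps; this step is of the less downhill half. Three classes, computed alike and ordered by their median reaction energies, each with that median and, behind it, the median of how far the bonds have come at its saddle points: this step's class, 233 steps: -44.0 kcal/mol, 27%; a loss of carbon dioxide from a beta-lactone ([2+2] cycloreversion to an alkene), 142 steps: -14.7 kcal/mol, 59%; a loss of carbon monoxide from a furan-2,3-dione to an alpha-oxoketene, 158 steps: +18.8 kcal/mol, 69%. A next step of this step's class has 4 points to allow for around the class's median: eight of ten or more of its steps keep within that; less far the more downhill that next step is.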